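`c1c[c:6]([cH:4]cc1Cl)-[c:8]1[c:1](-[c:10]2[cH:3]cc(c[c:5]2[Cl:2])Cl)[n:7]c2OC(C)(C)C[C@@H](NC(=O)c3n[nH]c(C)n3)c2c1`

A: The part that moves is the bond C10-C1, in this molecule: `c1c[c:6]([cH:4]cc1Cl)-[c:8]1[c:1](-[c:10]2[cH:3]cc(c[c:5]2[Cl:2])Cl)[n:7]c2OC(C)(C)C[C@@H](NC(=O)c3n[nH]c(C)n3)c2c1`

B: C10 belongs to a benzene ring with two chlorine substituents, one of them opposite C10. C1 belongs to a pyridine ring, and that pyridine is fused to a six-membered ring holding an oxygen, a carbon with two methyl groups and a carbon with an amide.

A: The coordinates and energies stem from OrbMol v2 (a neural network potential).

B: The amide carbon chain leads on to a methyl triazole, out on the other edge of the molecule, and the carbon bearing the amide nitrogen is a stereocentre.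

A: The motion is a biaryl-type turn through the plane.

B: Next to the axis, C5 bears a chlorine, C3 bears a hydrogen, C8 bears an aryl ring and N7 is bare.

A: That aryl ring is a chlorophenyl, attached through C6, with its chlorine opposite C6. On the other side of N7 sits the carbon that carries the ring oxygen.

B: Then the drawing leaves several things open. Which edge of the dichlorophenyl ring goes past which side of the pyridine? How far apart do the passing atoms stay? Does the chlorophenyl ring stay still meanwhile? What does the passage cost, and does the end differ from the start?

A: At the saddle point C5 faces N7 and C3 faces C8. At the saddle point the torsion angle C5-C10-C1-C8 comes to -179°.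

B: And how do the two ring planes and the bond between them look along the path?

A: At the saddle point the angle between the two ring planes comes to 1°; it is about 70° in the form it leaves and about 70° in the form it reaches. In the form it leaves C10-C1 is 1.49 Å, at the saddle point 1.51 Å, in the form it reaches 1.49 Å. The angle C10-C1-N7 keeps the value 115° from start to end.

B: How far apart do the atoms stay at each edge?

A: Where C5 passes N7, Cl2···N7 closes to 2.80 Å at the saddle point. Where C3 passes C8, the nearest approach is H3···C6 at 2.15 Å.

B: And the chlorophenyl neighbour, does it take part?

A: C8-C6 turns as well on the way.

B: The potential was fitted to ωB97M-V/def2-TZVPD.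

A: Let us turn to the cost of the passage.

B: The scale is gas-phase electronic energy, from the first minimum, except where stated.

A: The passage takes a barrier of 13.1 kcal/mol in electronic energy and a barrier of 14.0 kcal/mol in free energy at 298 K, low modes treated after Grimme.

B: The path was followed from a single starting conformer.

A: The end lies at 0.2 kcal/mol in electronic energy against the start, which counts as level. In free energy at 298 K, the end minus the start is 0.4 kcal/mol.

B: Does the path cover the other sense of passage?

A: The passage with C5 facing C8 was not computed.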